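In `C/[C:8](=[NH+:7]/[CH2-:3])[CH2:2][C:5](=O)O` the carbon C8 carries a methyl group, a double bond to the positively charged N7 and a single bond to the methylene carbon C2. N7 bears one hydrogen and the negatively charged methylene carbon C3. C2 in turn holds C5, the carbon of the carboxylic acid group.

What has to change to reach `C[C:8]([NH:7][CH2:3][C:5](=O)O)=[CH2:2]`? In the product the acid carbon C5 sits on C3. The bond C3-C5 forms, and the bond C5-C2 breaks. The acid group moves as a whole from one methylene carbon to the other. C8-N7 drops to a single bond, and C8-C2 rises to a double bond, which leaves C2 as a terminal methylene end. The formal charges on N7 and C3 are gone, and N7 keeps its hydrogen.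

Which atoms take part at the saddle point? C3, N7, C8, C2 and C5 are the reacting atoms, and at the saddle point they form a ring of five atoms.

How are the energies counted? The convention comes ahead of any value: unless something else is named, an energy here is an electronic energy at B3LYP-D3(BJ)/def2-SVP in the gas phase, and a barrier is counted from the minimum at the reactant end of the path. The saddle point and the minima on both sides were optimised at B3LYP-D3(BJ)/def2-SVP, and each other level is a single point on those geometries.

How high is the barrier at the geometry's own level? For the migration of the acid group the calculation gives a barrier in electronic energy above the minimum at the reactant end of the path at B3LYP-D3(BJ)/def2-SVP in the gas phase that comes to 15.0 kcal/mol.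

What does the same saddle point give at the other two levels? One of them yields a barrier in electronic energy above the minimum at the reactant end of the path at B3LYP/def2-SVP//B3LYP-D3(BJ)/def2-SVP in the gas phase that comes to 15.5 kcal/mol. The other yields a barrier in electronic energy above the minimum at the reactant end of the path at ωB97M-V/def2-TZVP//B3LYP-D3(BJ)/def2-SVP in the gas phase that comes to 11.4 kcal/mol.

Where does the path end in energy? At the geometry's own level the calculation finds a reaction energy of -27.9 kcal/mol in electronic energy between the minima at the two ends of the path at B3LYP-D3(BJ)/def2-SVP in the gas phase. The next level gives a reaction energy of -28.1 kcal/mol in electronic energy between the minima at the two ends of the path at B3LYP/def2-SVP//B3LYP-D3(BJ)/def2-SVP in the gas phase. The remaining level gives a reaction energy of -34.4 kcal/mol in electronic energy between the minima at the two ends of the path at ωB97M-V/def2-TZVP//B3LYP-D3(BJ)/def2-SVP in the gas phase.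

How far does the barrier move against the geometry's own level? According to the calculation, in electronic energy in the gas phase, the change from B3LYP-D3(BJ)/def2-SVP to B3LYP/def2-SVP//B3LYP-D3(BJ)/def2-SVP moves the barrier, counted from the minimum at the reactant end of the path, by 0.5 kcal/mol, which counts as about the same. For the remaining level the calculation finds that, in electronic energy in the gas phase, the change from B3LYP-D3(BJ)/def2-SVP to ωB97M-V/def2-TZVP//B3LYP-D3(BJ)/def2-SVP lowers the barrier, counted from the minimum at the reactant end of the path, by 3.6 kcal/mol.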